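The bromo member: `Br[C:1]1=[CH:6]CCC1.C[C:8](=[O:9])[O:2][OH:10]>>Br[C@@:1]12CCC[C@@H:6]1[O:10]2.C[C:8]([OH:9])=[O:2]`

The methoxymethyl member: `COC[C:1]1=[CH:6]CCC1.C[C:8](=[O:9])[O:2][OH:10]>>COC[C@:1]12CCC[C@H:6]1[O:10]2.C[C:8]([OH:9])=[O:2]`

The pair shown is made of two reactions of a single class: each time, from left to right as drawn, an epoxidation of an alkene by a peracid (the Prilezhaev reaction).

The single change between the two structures is the group on C1: a bromine atom in the bromo member, a methoxymethyl group in the methoxymethyl member. The left-hand side of each reaction holds a five-membered carbon ring with one double bond, and a peracid. The double bond joins C1 to C6; in the peracid, C8 carries O9 as a carbonyl oxygen and is bonded to O2, and the chain continues to O10, which bears H10. The right-hand side holds a bicycle, a three-membered ring fused to the five-membered carbon ring, and a carboxylic acid. The oxygen of the three-membered ring is O10, bridging C1 and C6; in the acid, the former H10 is bonded to O9.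

In both members C1-O10 forms, C6-O10 forms and H10-O9 forms, while O10-H10 breaks and O10-O2 breaks. C1-C6 drops to a single bond, C8-O9 drops to a single bond, and O2-C8 rises to a double bond.

In the bromo member the bromine is bonded directly to C1, an atom whose bonds change, on both sides. In the methoxymethyl member the methylene carbon is bonded to C1 on both sides, and the ether oxygen and its methyl group lie further off. On the right-hand side C1, bearing the group, is a member of the three-membered ring, bonded to O10.

For both members the reaction energy is taken between the separate, relaxed molecules of the two sides, right-hand side less left-hand side; structures are not part of the comparison: reactants and products are those optimised at B3LYP-D3(BJ)/def2-SVP for both levels; the four reaction energies are electronic energies, computed for the gas phase; reaction energies are ranked with their signs, the more negative being the lower, and not ranked at 1.0 kcal/mol or less apart.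

Taken at M06-2X/def2-TZVP, the reaction energy is -55.4 kcal/mol in the bromo member's case and -57.2 kcal/mol in the methoxymethyl member's: a difference of 1.8 kcal/mol, and the methoxymethyl member lies lower.

The bromo member's reaction energy at ωB97M-V/def2-TZVP amounts to -53.0 kcal/mol, the methoxymethyl member's to -54.3 kcal/mol; the two differ by 1.3 kcal/mol, with the methoxymethyl member the lower.

The difference, the methoxymethyl member's reaction energy less the bromo member's, is what a formal exchange would cost or give: the methoxymethyl member's reaction forwards together with the bromo member's backwards.

Putting ωB97M-V/def2-TZVP in place of M06-2X/def2-TZVP shifts the bromo member's reaction energy by +2.4 kcal/mol and the methoxymethyl member's by +2.9 kcal/mol; with its sign, the difference is -1.8 kcal/mol before and -1.3 kcal/mol after the change, 0.5 kcal/mol apart.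

For this class the count runs over 756 pairs, which draw on 492 reactions: signs aside, the median is 3.1 kcal/mol for a reaction energy's shift and 0.2 kcal/mol for a difference's change, and 0.4 kcal/mol bounds the change in eight pairs out of ten; 420 pairs can be ranked at M06-2X/def2-TZVP, and at ωB97M-V/def2-TZVP the ranking is unchanged in 391, reversed in none and lost, as too close, in 29; this pair is one of the pairs counted for the class.

If a pair is a new one of this class, the difference at M06-2X/def2-TZVP is kept as the estimate at ωB97M-V/def2-TZVP, with 0.4 kcal/mol either way covering eight cases out of ten; the ranking is kept in 391 of 420 ranked pairs; for a single reaction energy the median shift is 3.1 kcal/mol: at least twice a difference's 0.2 kcal/mol; whether either level is right in itself, these counts do not say.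

The rule, applied to this pair, misses by 0.5 kcal/mol, outside the 0.4 kcal/mol allowed; at M06-2X/def2-TZVP as at ωB97M-V/def2-TZVP, the lower reaction energy belongs to the methoxymethyl member.

How often such an estimate holds was counted on some computed cases of the class; for further cases it may hold less often.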